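`[Ni:1]([CH2:3][CH2:5]c1c(=O)[nH]c(n(c1)[C@@H]1O[C@H](CO)[C@@H](O)[C@@H]([C@H]1O)O)=O)([Br:6])<-[C:4]1N(C=CN1c1c(C)cc(C)cc1C)c1c(cc(C)cc1C)C`

I begin with the organic partner: a uracil ring with a sugar ring on one nitrogen and, on a ring carbon, a short chain in which C5 carries C3 and C3 sits on Ni1. I write the whole step out. `[Ni:1]([CH2:3][CH2:5]c1c(=O)[nH]c(n(c1)[C@@H]1O[C@H](CO)[C@@H](O)[C@@H]([C@H]1O)O)=O)([Br:6])<-[C:4]1N(C=CN1c1c(C)cc(C)cc1C)c1c(cc(C)cc1C)C>>[NiH:1]<-1([Br:6])(<-[C:4]2N(c3c(C)cc(C)cc3C)C=CN2c2c(C)cc(cc2C)C)<-[CH:5](=[CH2:3]1)c1c([nH]c(n(c1)[C@H]1[C@@H]([C@@H](O)[C@H](O)[C@@H](CO)O1)O)=O)=O`. What happens here is the loss of a beta hydrogen from a nickel alkyl to the metal. In the drawing Ni1-H5 forms, and C5-H5 breaks; C5 joins Ni1 as part of the bound alkene. The uracil ring stays on C5 throughout the drawing, and C3 stays on Ni1. The sugar ring holds hydroxyl groups and a hydroxymethyl arm, and these keep their bonds from start to end. At the start Ni1 bears a dimesityl imidazolylidene carbene and bromide. C4 and Br6 stay on Ni1 throughout the drawing as well. The source of geometries and energies is OrbMol v2, a neural network potential.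

Now I turn to what the drawing leaves open. Does the metal already hold anything beyond the bonds I see at the start? At the start H5 and C5 are held by Ni1 in an agostic contact that is not drawn. Which groups stand across the metal from which, and did anyone try the other arrangements? At the start C3 stands across Ni1 from C4, at the end the former H5 from Br6; rearranged forms were not computed.

I follow the moving atom first. How far does H5 travel on its way to Ni1? In the first minimum Ni1-H5 is 1.60 Å, at the transition state 1.45 Å, in the second minimum 1.45 Å. What do I have for the bond it leaves? C5-H5 is 1.22 Å in the first minimum, and no length is given for C5-H5 at the saddle, where the method is less sure. How does the carbon that loses H5 sit against the metal? In the first minimum Ni1-C5 reads 2.11 Å. Then I look along the chain. Does C3-C5 take on the look of an alkene? C3-C5 stands at 1.39 Å at the transition state, against 1.48 Å in the first minimum and 1.36 Å in the second minimum. What does C3 do on the metal? In the first minimum Ni1-C3 is 1.89 Å, at the transition state 2.01 Å. Do the carbene and the bromide respond? Ni1-C4 goes from 1.95 Å through 1.90 Å at the transition state to 1.86 Å, and Ni1-Br6 moves from 2.31 Å through 2.36 Å at the saddle point to 2.39 Å. Where does H5 sit against the carbene carbon? The angle C4-Ni1-H5 runs from 86° in the first minimum to 83° at the saddle point and to 75° in the second minimum.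

Now I want the energies. OrbMol v2 imitates ωB97M-V/def2-TZVPD; a small network trained at that level on similar steps corrected the electronic energies. Which spin state do I work in? All three points were computed with paired spins, as a singlet. Gas-phase electronic energy is meant, measured from the starting form. The step takes a climb of 2.2 kcal/mol to the saddle point. A single starting conformer underlies the barrier. The end lies at 0.9 kcal/mol against the start, which counts as level. How firmly can I trust a profile like this one? In one direction, forward or back, the barrier lies near the method's error. Electronic energies hold no zero-point energy, while a hydrogen moves in this step. What becomes of the way back then? The reverse barrier stays below one kcal/mol once zero-point energy is added.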